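You have in front of you what the forecaster had: the structures, the list of bonds that change, the level and the medium. Every number of the calculation was hidden from it. Here is the step as drawn: `CO[C:2](=[CH2:6])[O:5][CH2:4][C:8]#[C:3]c1cccc(C#N)c1>>CO[C:2]([CH2:6][C:3](c1cccc(C#N)c1)=[C:8]=[CH2:4])=[O:5]`.

Read it from the left. C6 is a methylene end, double-bonded to C2. C2 carries a methoxy group and O5. O5 is joined to C4, another methylene, and C4 is joined to C8. C8 is triple-bonded to C3, and C3 carries the aryl ring with its cyano group in the meta position. So C6, C2, O5, C4, C8 and C3 make a chain of six atoms, and the two atoms at its ends are the ones that meet.

Now read across the arrow. C6-C3 forms and O5-C4 breaks. C2-O5 rises to a double bond, the carbonyl of the ester group. C6-C2 drops to a single bond. C4-C8 rises to a double bond and C8-C3 drops to a double bond, so C3, C8 and C4 make up the allene. As drawn, from left to right, this step is a propargyl Claisen-type [3,3]-sigmatropic rearrangement to an allene.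

What would you forecast from the drawing alone? The forecaster reasoned that the methoxy group on C2 would help the carbonyl develop. It thought that the strong carbonyl would keep the step favourable. The aryl ring on C3 was thought to help by delocalizing partial character at that atom. Making the allene should add to the barrier. The forecaster pictured a transition state held together by partial bonds. The forecaster guessed one figure for the barrier and one length for each of O5-C4 and C6-C3, with C6-C3 the longer of the two. It expected a central saddle point.

Now the calculation. The path runs in one stage.

Start with the bond that breaks. The path starts from O5-C4 at 1.43 Å at the reactant end of the path and reaches O5-C4 at 1.74 Å at the transition state. The forecast of 2.00 Å for O5-C4 was 0.26 Å too long.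

What of the new bond? Its finished form is C6-C3 at 1.53 Å at the product end of the path, and the saddle point shows C6-C3 at 2.28 Å at the transition state. The forecast of 2.25 Å for C6-C3 was 0.03 Å too short, which counts as a hit.

How far have the bonds come at that point? To answer this you need a definition: by bond order is meant the Wiberg bond order in the IAO basis, by charge the IAO charge, at B3LYP-D3(BJ)/def2-SVP. The calculation finds a bond order of 0.29 for C6-C3 at the transition state and a bond order of 0.57 for O5-C4. Along the chain, the same structure has a bond order of 1.46 for C6-C2 and a bond order of 1.28 for C2-O5. Next come a bond order of 1.32 for C4-C8 and a bond order of 2.37 for C8-C3.

And the atoms of the breaking bond? For O5 the calculation has -0.36 e on O5 at the reactant end of the path and -0.41 e on O5 at the transition state. Beside them stand -0.05 e on C4 at the reactant end of the path and -0.10 e on C4 at the transition state.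

Put the progress of the two main bonds into percentages. C6-C3 stands at 30% of its change in bond order, and O5-C4 stands at 39% of its change in bond order. The two forming and breaking bonds have made 34% of their change in bond order on average. The blind forecast that the transition state would be central does not hold: the saddle point is early.

That leaves the energies. Energies are given in electronic energy at ωB97M-V/def2-TZVP//B3LYP-D3(BJ)/def2-SVP in the gas phase and a barrier is counted from the minimum at the reactant end of the path, unless something else is named. For the step as a whole, the calculation gives a reaction energy of -40.8 kcal/mol in electronic energy between the minima at the two ends of the path at ωB97M-V/def2-TZVP//B3LYP-D3(BJ)/def2-SVP in the gas phase.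

And how high is the climb to the saddle point? The computed answer is a barrier that comes to 23.2 kcal/mol in electronic energy above the minimum at the reactant end of the path at ωB97M-V/def2-TZVP//B3LYP-D3(BJ)/def2-SVP in the gas phase. The blind forecast of 25.0 kcal/mol for the barrier in electronic energy above the minimum at the reactant end of the path at ωB97M-V/def2-TZVP//B3LYP-D3(BJ)/def2-SVP in the gas phase was 1.8 kcal/mol too high, which counts as a hit.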